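What has to be known before any height means something? Start with the drawing: `CC(=O)[C:4]1=[CH:6][CH:1]=[C:8](C)[CH2:10][S:2](=O)(=O)[CH2:3]1>>CC(=O)[C:4](/[CH:6]=[CH:1]\[C:8](C)=[CH2:10])=[CH2:3].O=[S:2]=O`. The reactant is a seven-membered ring. Sulfur S2 carries two oxygens and stands between two methylene carbons, C3 and C10. Next to C3 comes C4, which bears the acetyl group; next to C10 comes C8, which bears a methyl group. The remaining ring atoms, C6 and C1, each carry one hydrogen, and the ring holds two carbon-carbon double bonds, one between C4 and C6 and one between C1 and C8.

The drawing also says which bonds must change. C10-S2 breaks and C3-S2 breaks, and the sulfur leaves with its two oxygens. In the open chain, C4-C3 rises to a double bond, C10-C8 rises to a double bond and C1-C6 rises to a double bond. C8-C1 drops to a single bond, and C6-C4 drops to a single bond.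

As drawn, from left to right, this step is a cheletropic loss of sulfur dioxide from a 2,7-dihydrothiepine 1,1-dioxide to a hexa-1,3,5-triene whose middle double bond is cis along the chain.

A drawing holds bonds, though, and a height has to come from the calculation. So the open questions need stating. How high is the saddle point? From which minimum is that height counted? How far does the figure move when the method changes and the structures stay? And where does the step end?

Any figure needs its convention stated. Energies are given in electronic energy at ωB97M-V/def2-TZVP//B3LYP-D3(BJ)/def2-SVP in the gas phase, unless something else is named, and a barrier is counted from the reactant at its lowest located minimum. The calculation finds a 38.6 kcal/mol barrier at ωB97M-V/def2-TZVP//B3LYP-D3(BJ)/def2-SVP in the gas phase, in electronic energy, above the reactant at its lowest located minimum.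

A sceptic asks next about the starting point. The path itself ends in a minimum on the reactant side, and that minimum is a starting point of its own. The same saddle point has a 38.7 kcal/mol barrier at ωB97M-V/def2-TZVP//B3LYP-D3(BJ)/def2-SVP in the gas phase, in electronic energy, above the minimum at the reactant end of the path.

Now the method. What happens to the height when the structures are held and only the energy evaluation is replaced? Keeping the structures of the saddle point and of the minima on both sides as B3LYP-D3(BJ)/def2-SVP gave them, the barrier in electronic energy above the reactant at its lowest located minimum in the gas phase is 23.2 kcal/mol at B3LYP-D3(BJ)/def2-SVP, 25.1 kcal/mol at B3LYP-D3(BJ)/6-31G(d), 35.9 kcal/mol at PBE0-D3(BJ)/def2-TZVP, 33.1 kcal/mol at ωB97X-D/6-311+G(d,p) and 38.6 kcal/mol at ωB97M-V/def2-TZVP.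

Each alternative can also be set against the level that produced the geometries. To begin with, going from B3LYP-D3(BJ)/def2-SVP to B3LYP-D3(BJ)/6-31G(d)//B3LYP-D3(BJ)/def2-SVP, in electronic energy in the gas phase, raises the barrier, counted from the reactant at its lowest located minimum, by 1.9 kcal/mol. Next, going from B3LYP-D3(BJ)/def2-SVP to ωB97X-D/6-311+G(d,p)//B3LYP-D3(BJ)/def2-SVP, in electronic energy in the gas phase, raises the barrier, counted from the reactant at its lowest located minimum, by 9.9 kcal/mol. Then, going from B3LYP-D3(BJ)/def2-SVP to PBE0-D3(BJ)/def2-TZVP//B3LYP-D3(BJ)/def2-SVP, in electronic energy in the gas phase, raises the barrier, counted from the reactant at its lowest located minimum, by 12.7 kcal/mol.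

One question remains: where does the step lead, once both bonds to sulfur are gone? The step has a 13.4 kcal/mol reaction energy at B3LYP-D3(BJ)/def2-SVP in the gas phase, in electronic energy, between the minima at the two ends of the path. It also has a 23.1 kcal/mol reaction energy at ωB97M-V/def2-TZVP//B3LYP-D3(BJ)/def2-SVP in the gas phase, in electronic energy, between the minima at the two ends of the path.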